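Study notes on one elimination, kept for my own later use. Start with what the forecaster had in front of it: the structures, the bonds that change, the level, the medium and the question asked. The numbers of the calculation stayed hidden from it. The step as drawn is `COCC(=O)[N:6]=[S@@:5](c1ccccc1)[CH2:1][CH3:3]>>[CH2:3]=[CH2:1].COCC(=O)[NH:6][S:5]c1ccccc1`. As drawn, from left to right, this step is a syn elimination of a sulfilimine over five centres, the nitrogen taking the beta hydrogen, giving an alkene and a sulfenamide.

Reading the drawing: S5 carries a phenyl ring, the ethyl group through C1, and N6. N6 carries an acyl group whose carbonyl carbon bears a methoxymethyl chain. H3 stands on C3, the carbon joined to C1. H3-N6 forms, H3-C3 and C1-S5 break, C3-C1 rises to a double bond, and S5-N6 drops to a single bond.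

The forecaster reasoned that N6 would act as an internal base toward H3. It expected the acyl group to weaken the pull of N6 on H3. The forecaster judged that N6 would remain a competent base since the sulfur-nitrogen bond should be highly polarized. It thought the phenyl group on sulfur should help C1-S5 loosen. The forecaster reasoned that the ethyl group would give the least substituted alkene and that this would push the barrier up. The forecaster pictured a central transition state with H3 roughly midway between C3 and N6. It expected the two bonds to H3 to be about equally long, each stretched beyond its equilibrium length.

Now the calculation, beginning with the energy of the step. What follows is electronic energy at ωB97M-V/def2-TZVP on geometries from B3LYP-D3(BJ)/def2-SVP in the gas phase, with each barrier counted from the reactant at its lowest located minimum, wherever nothing else is named. For the climb, the calculation gives a 34.2 kcal/mol barrier at ωB97M-V/def2-TZVP//B3LYP-D3(BJ)/def2-SVP in the gas phase, in electronic energy, above the reactant at its lowest located minimum. The blind forecast of 28.0 kcal/mol for the barrier in electronic energy above the reactant at its lowest located minimum at ωB97M-V/def2-TZVP//B3LYP-D3(BJ)/def2-SVP in the gas phase turned out 6.2 kcal/mol too low. Across the whole step there is a reaction energy of 0.8 kcal/mol at ωB97M-V/def2-TZVP//B3LYP-D3(BJ)/def2-SVP in the gas phase, in electronic energy, between the separate, relaxed molecules of the two sides.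

Next, the bonds to the migrating hydrogen. The carbon side starts from an H3-C3 distance of 1.10 Å at the reactant end of the path, and the optimised structure of the saddle has an H3-C3 distance of 1.28 Å at the transition state. The forecast of 1.36 Å for H3-C3 turned out 0.08 Å too long, which counts as a hit. On the nitrogen side the computed path has an H3-N6 distance of 1.02 Å at the product end of the path, along with an H3-N6 distance of 1.44 Å at the transition state. The forecast of 1.34 Å for H3-N6 turned out 0.10 Å too short, which counts as a hit. The remaining breaking bond runs from a C1-S5 distance of 1.84 Å at the reactant end of the path to a C1-S5 distance of 2.37 Å at the transition state.

Lengths alone leave open how far each bond has come, so bond orders and charges are next. By bond order is meant the Wiberg bond order in the IAO basis, by charge the IAO charge, at B3LYP-D3(BJ)/def2-SVP. The structure of the saddle has H3-N6 with a bond order of 0.35 at the transition state, H3-C3 with a bond order of 0.55 and C1-S5 with a bond order of 0.45. Between the two carbons stands C3-C1 with a bond order of 1.35.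

Charges, each atom taken along the path: sulfur goes from a charge of 0.87 e on S5 at the reactant end of the path to a charge of 0.57 e on S5 at the transition state. Nitrogen goes from a charge of -0.71 e on N6 at the reactant end of the path to a charge of -0.56 e on N6 at the transition state. The carbon leaving sulfur goes from a charge of -0.33 e on C1 at the reactant end of the path to a charge of -0.23 e on C1 at the transition state. The migrating hydrogen goes from a charge of 0.16 e on H3 at the reactant end of the path to a charge of 0.20 e on H3 at the transition state.

How far has each bond come? H3-N6 stands at 39% of its change in bond order; H3-C3 stands at 43% of its change in bond order; C1-S5 stands at 50% of its change in bond order. On average the three forming and breaking bonds stand at 44% of their change in bond order. For the two bonds to the hydrogen, H3-C3 and H3-N6 are about equally far along at the transition state. Along the path H3-C3 and H3-N6 change together. Over the whole step, along the path the bonds change in one stage. The blind forecast that the transition state would be central holds: the transition state is central.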